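Reading `Br[C:6]([CH:8]=[CH2:9])=[CH2:2].C[C:7]([N+](=O)[O-])=[CH2:1]>>C[C@@:7]1([N+](=O)[O-])[CH2:9][CH:8]=[C:6](Br)[CH2:2][CH2:1]1` from the left, a bromine atom sits on C6 of the first molecule, and a nitro group and a methyl group both sit on C7 of the second. The step drawn here, read from left to right, is a Diels-Alder reaction.

The diene `[CH2:9]=[CH:8][C:6](=[CH2:2])Br` is a chain of four carbons, C2, C6, C8 and C9, with the double bonds C6-C2 and C9-C8 joined through the single bond C8-C6. Its two ends, C2 and C9, are methylene groups, each carrying two hydrogens. C6 carries the bromine atom and C8 a single hydrogen. The alkene `[CH2:1]=[C:7](C)[N+](=O)[O-]` has one carbon-carbon double bond, C7-C1. C1 is a bare methylene end, with two hydrogens and no other group. C7 has no hydrogen: it carries the methyl group and, through its nitrogen, the nitro group. That nitrogen is drawn with a positive charge and one oxygen with a negative charge, so the molecule as a whole is neutral.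

Two new carbon-carbon bonds form. C9-C7 forms between one end of the diene and the substituted carbon of the alkene, and C2-C1 forms between the other end of the diene and the methylene end of the alkene. C6-C2, C9-C8 and C7-C1 each drop to a single bond, and C8-C6 rises to a double bond. At the saddle point the reacting atoms form a ring of six atoms, and the transition state is endo. The product `C[C@@:7]1([N+](=O)[O-])[CH2:9][CH:8]=[C:6](Br)[CH2:2][CH2:1]1` is a six-membered carbon ring whose one double bond joins C6 and C8, with the bromine atom on C6. C7 now bears the nitro and methyl groups beside its two ring bonds, and it is a stereocentre as drawn.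

The geometries come from B3LYP-D3(BJ)/def2-SVP; the barriers, electronic energies in the gas phase, count from the separated molecules. This step's barrier reads 19.9 kcal/mol at B3LYP/def2-SVP and 9.9 kcal/mol at B3LYP-D3(BJ)/def2-SVP, a move by -10.0 kcal/mol. Over 3,831 steps of the class, computed alike, that change has a median of -10.5 kcal/mol; its middle eight tenths run from -12.3 kcal/mol to -9.0 kcal/mol: this step lies inside that span. A next step of this class computed alike: its barrier at B3LYP/def2-SVP plus the class's median, give or take 1.8 kcal/mol, is what to expect at B3LYP-D3(BJ)/def2-SVP: it held in eight of ten or more of these steps. Held against this step: the sum, 9.4 kcal/mol, lies 0.5 kcal/mol from the barrier at B3LYP-D3(BJ)/def2-SVP, 9.9 kcal/mol: inside the allowance.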